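To the forecaster, the two structures would first suggest an uneven meeting of a cumulated carbon chain with a ring double bond next to oxygen. The reaction is `CS[CH:1]=[C:7]=O.C1C[CH:9]=[CH:2]O1>>CS[C@@H:1]1[C:7](=O)[C@@H:9]2CCO[C@H:2]12`. As drawn, C7 is the central carbon of `CS[CH:1]=[C:7]=O`, joined to the oxygen on one side and to C1 on the other, and C1 carries the methylthio group. In `[CH:9]1=[CH:2]OCC1`, a five-membered ring, C2 is bonded to the ring oxygen and C9 is the other carbon of the double bond. The bonds C1-C2 and C7-C9 are new bonds in the product `CS[C@@H]1C(=O)[C@@H]2CCO[C@H]12`, so a four-membered ring is closed onto the five-membered one.

The forecaster reasoned that the lone pair of the ring oxygen should push electron density toward C9. It reasoned that C9 would therefore attack C7 as the dominant interaction. The forecaster pictured positive charge growing on C2 next to the ring oxygen, and it expected the negative charge on the other fragment to spread over the carbonyl part and toward C1. The forecaster thought that the methylthio group could accommodate some of that charge. Closure of C1 onto C2 was expected to come only afterwards. From this polarisation the forecaster inferred that C7-C9 should be the shorter contact at the saddle point, while C1-C2 would still be a mere contact. The forecaster argued that the pairing of the two reactants should make the process easy, and it assumed that the cost of the small ring would still be unfelt at such a geometry. An early saddle point with an easily crossed barrier was therefore expected.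

For naming the two molecules, partner A is `CS[CH:1]=[C:7]=O`, which bears C1 and C7, and partner B is `[CH:9]1=[CH:2]OCC1`, which bears C2 and C9. The geometry of the optimised saddle point comes next, one new bond at a time. Between the central carbon of partner A and the remote alkene carbon of partner B the structure has a C7-C9 distance of 1.94 Å at the transition state. On this contact, the forecast of 2.02 Å for C7-C9 was 0.08 Å too long, which counts as a hit. The other pair of carbons stands at a C1-C2 distance of 2.88 Å. The forecast of 2.80 Å for C1-C2 was 0.08 Å too short, which counts as a hit. For reference, the finished ring shows a C7-C9 distance of 1.55 Å at the product end of the path and a C1-C2 distance of 1.57 Å.

How far the electrons have moved is a separate question from the distances, and it needs a convention: the bond orders are of Wiberg's kind, in the IAO basis and the charges are IAO charges, at B3LYP-D3(BJ)/def2-SVP. In these terms C7-C9 has covered 48% of the way to its product bond order at the transition state, and C1-C2 has covered 7% of the way to its product bond order. Within the two partners the calculation finds a C1-C7 bond order of 1.53 and a C9-C2 bond order of 1.37. Between the fragments, partner A has taken up 0.33 e of charge at the transition state. Over both new bonds, on average the two forming bonds stand at 28% of their change in bond order at the transition state. As to the position of the saddle point along the path, the blind forecast that the transition state would be early holds: this is an early transition state.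

The energies remain, and their convention is stated once: the level is ωB97M-V/def2-TZVP//B3LYP-D3(BJ)/def2-SVP in the gas phase and the energies are given in electronic energy, unless something else is named; a barrier is counted from the separated molecules. The whole step has a reaction energy in electronic energy between the separate, relaxed molecules of the two sides at ωB97M-V/def2-TZVP//B3LYP-D3(BJ)/def2-SVP in the gas phase that comes to -27.2 kcal/mol. At the level of the geometry the two partners can be treated apart, and the electronic distortion energy of partner A at B3LYP-D3(BJ)/def2-SVP in the gas phase, 20.7 kcal/mol, is larger than that of partner B, 5.6 kcal/mol. Against this cost stands an electronic interaction energy of -21.9 kcal/mol between the two distorted partners at the transition state at B3LYP-D3(BJ)/def2-SVP in the gas phase. The same level yields a 4.5 kcal/mol barrier in electronic energy above the separated molecules at B3LYP-D3(BJ)/def2-SVP in the gas phase. The refined single-point energy gives a 10.6 kcal/mol barrier in electronic energy above the separated molecules at ωB97M-V/def2-TZVP//B3LYP-D3(BJ)/def2-SVP in the gas phase. Concerning the height of this climb, the blind forecast of 12.0 kcal/mol for the barrier in electronic energy above the separated molecules at ωB97M-V/def2-TZVP//B3LYP-D3(BJ)/def2-SVP in the gas phase was 1.4 kcal/mol too high, which counts as a hit.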